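The forecaster sees the structures, the bonds that change, the level and the medium; it sees no number from the calculation, so every guess has to come from the drawing. We put the step on the board: `Oc1ccc(C[N:8](CCC[CH2:2][Br:9])[C@H]2CO[C@H](C(c3ccccc3)c3ccccc3)C2)cc1>>Oc1ccc(C[N+:8]2([C@H]3CO[C@H](C(c4ccccc4)c4ccccc4)C3)CCC[CH2:2]2)cc1.[Br-:9]`. In the reactant N8 is a neutral tertiary nitrogen with three carbon substituents, and one of them is a four-carbon chain whose terminal carbon C2 bears Br9. The other two substituents are a hydroxybenzyl group and a five-membered ring containing oxygen, which carries a diphenylmethyl group. Between the two drawings N8-C2 forms and C2-Br9 breaks. The product has a new five-membered ring around a positively charged nitrogen, and a bromide ion stands beside it. As drawn, the step is a displacement of bromide by an amine of the same chain, which closes a ring.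

Let us follow the forecaster through the drawing. The forecaster reasoned that a neutral molecule giving separated charges in the gas phase should pay dearly for it. It thought a good leaving group and a primary carbon at C2 would lower that price somewhat. The forecaster judged that the tether should force some bending away from a straight line through N8, C2 and Br9. From that balance the forecaster guessed a barrier. The forecaster reasoned that C2-Br9 should stretch a good deal past its normal length before the ion pair became favourable. It expected a compact N8-C2 contact at the transition state, and it thought the ring constraint would favour that close approach.

We turn now to the calculation. Both geometries and energies were taken from a neural network potential named OrbMol v2. Gas-phase electronic energy is meant, counted from the minimum at the start of the path. The step comes out with a barrier of 24.7 kcal/mol. The blind forecast of 25.0 kcal/mol for the barrier lay 0.3 kcal/mol too high. Next on the board we write a reaction energy of 1.6 kcal/mol, from the first minimum to the last, the products lying together as an ion pair. The barrier belongs to a single initial conformer.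

Now for the two bonds. Bond orders are of Wiberg's kind, computed with GFN2-xTB. The saddle point carries an N8-C2 bond order of 0.31 at the transition state and a C2-Br9 bond order of 0.57.

We can put distances beside those. The new bond in the ring shows N8-C2 at 1.53 Å at the path's end. Beside it we write an N8-C2 distance of 2.06 Å in the transition state. The guess of 2.03 Å for N8-C2 proved 0.03 Å too short. For the bond to bromine we have C2-Br9 at 1.95 Å at the reactant end and a C2-Br9 distance of 2.48 Å in the transition state. The guess of 2.58 Å for C2-Br9 was 0.10 Å too long. The potential was fitted to ωB97M-V with def2-TZVPD. The reaction energy is uphill only because nothing solvates the ions in the gas phase: in a polar solvent such a ring closure runs downhill, to the ammonium salt.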